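Notes on the two ways this pair can join. The starting structures are the same both times: `[N-:5]=[N+:7]=[O:3]` and `CCC(=O)/[CH:8]=[CH:1]\C`. One is a chain of three atoms, N5, N7 and O3, with N7 in the middle. The other holds the double bond C1-C8, with the propanoyl group on C8 and the methyl group on C1. Each end of the chain, N5 and O3, can bond to either alkene carbon. The atoms are the same on both paths, and what differs is the pairing: O3 goes to one alkene carbon and N5 takes the other.

The propanoyl-bearing carbon at nitrogen path is `[N-:5]=[N+:7]=[O:3].CCC(=O)/[CH:8]=[CH:1]\C>>CCC(=O)[C@H:8]1[N:5]=[N:7][O:3][C@H:1]1C`. Here O3-C1 forms, N5-C8 forms, and the product is `CCC(=O)[C@H]1N=NO[C@H]1C`. The propanoyl-bearing carbon at oxygen path is `[N-:5]=[N+:7]=[O:3].CCC(=O)/[CH:8]=[CH:1]\C>>CCC(=O)[C@@H:8]1[O:3][N:7]=[N:5][C@@H:1]1C`. Here O3-C8 forms, N5-C1 forms, and the product is `CCC(=O)[C@@H:8]1[O:3][N:7]=[N:5][C@@H:1]1C`. On both paths C1-C8 and O3-N7 each drop to a single bond, and each product holds a ring of five atoms as drawn.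

Open questions, then. Which path has the lower barrier, and by how much? How even are the two new bonds at each transition state? What charge do the two alkene carbons carry there? Do the two reaction energies differ?

Take the propanoyl-bearing carbon at nitrogen path to its transition state. The reacting atoms form a ring of five atoms, and the shape is s-cis: the non-reacting carbonyl group on C8 has its oxygen on the same side of its bond to C8 as the double bond C1-C8. On the propanoyl-bearing carbon at oxygen path the reacting atoms also form a ring of five atoms, again s-cis.

The charges are IAO charges and the bond orders are of Wiberg's kind, in the IAO basis, at B3LYP-D3(BJ)/def2-SVP. Where along the way do these saddle points stand? The transition state is central in both paths.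

Now the heights. Here the level is ωB97M-V/def2-TZVP//B3LYP-D3(BJ)/def2-SVP in the gas phase, energies are told in electronic energy and a barrier is measured from the separated molecules, save where something else is named. Setting the two paths side by side, from the propanoyl-bearing carbon at oxygen path to the propanoyl-bearing carbon at nitrogen path the barrier in electronic energy above the separated molecules at ωB97M-V/def2-TZVP//B3LYP-D3(BJ)/def2-SVP in the gas phase goes down by 2.4 kcal/mol, from 29.4 kcal/mol to 27.0 kcal/mol. The propanoyl-bearing carbon at nitrogen path is favoured over the propanoyl-bearing carbon at oxygen path, of the paths computed.

Next, what sets the two transition states apart. How even are the two new bonds? The synchronicity at the transition state of the propanoyl-bearing carbon at oxygen path, 0.81, is smaller than that at the transition state of the propanoyl-bearing carbon at nitrogen path, 0.97. Which of the two new bonds on the oxygen path has come further? At the transition state of the propanoyl-bearing carbon at oxygen path, N5-C1 is further along than O3-C8. Two paths can still share a good deal at the saddle point, and the calculation has this: the two paths are about the same in the mean share of their change in bond order that the two forming bonds have made, the charge on O3 and the charge on N5, all at the transition state.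

Now the two alkene carbons. The calculation has C8 with a charge of -0.20 e at the transition state of the propanoyl-bearing carbon at nitrogen path, beside C1 with a charge of -0.01 e. The other path shows C8 with a charge of -0.13 e at the transition state of the propanoyl-bearing carbon at oxygen path, beside C1 with a charge of -0.07 e.

And the two products? The reaction energy in electronic energy between the separate, relaxed molecules of the two sides at ωB97M-V/def2-TZVP//B3LYP-D3(BJ)/def2-SVP in the gas phase on the propanoyl-bearing carbon at oxygen path, -11.7 kcal/mol, and that on the propanoyl-bearing carbon at nitrogen path, -10.7 kcal/mol, are about the same.

A final look at the two barriers: the barrier in electronic energy above the separated molecules at B3LYP-D3(BJ)/def2-SVP in the gas phase on the propanoyl-bearing carbon at oxygen path, 24.5 kcal/mol, is higher than that on the propanoyl-bearing carbon at nitrogen path, 22.7 kcal/mol.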